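`C[C:8](C)(/[N:5]=[N:2]\[N:6]=[CH2:1])[CH3:4]`

Look at the ring of five atoms in which the bonds change: C8, N5, N2, N6 and C4. In the reactant `C[C:8](C)(/[N:5]=[N:2]\[N:6]=[CH2:1])[CH3:4]` four of them already form a chain, with C8 bonded to N5, N5 doubly bonded to N2, and N2 bonded to N6. The fifth atom, C4, is one of the three methyl carbons on C8. What closes the ring? A contact from that methyl carbon to N6, the nitrogen that also carries the methylene carbon C1 through a double bond.

Now set the product `C[C:8](C)=[N+:5]=[N:2][N:6]([CH2-:1])[CH3:4]` beside it. The methyl group sits on N6: C4-N6 forms and C8-C4 breaks. C8 keeps two methyl groups, and C8-N5 rises to a double bond. As drawn, N5 bears a formal positive charge and C1 a formal negative one, and C1-N6 drops to a single bond. You see one molecule on each side, with a methyl group on a different atom.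

What do you ask of the saddle point? How long are the two bonds to C4 there, and which of them has come further?

The geometry shows C4-N6 at 2.14 Å and C8-C4 at 2.35 Å at the transition state. Next you turn to bond orders. A word on what they mean: the charges are IAO charges and the bond orders are of Wiberg's kind, in the IAO basis, at B3LYP-D3(BJ)/def2-SVP on the data set's geometries. The methyl carbon is held by C4-N6 with a bond order of 0.38 at the transition state and by C8-C4 with a bond order of 0.36. On how far each has come: C4-N6 has made 39% of its change in bond order, and C8-C4 has made 64% of its change in bond order. That gives you the comparison: at the transition state, C8-C4 is further along than C4-N6. And does the saddle point look like one side or the other? On average, the two forming and breaking bonds have made 52% of their change in bond order on average at the transition state, and the transition state is central.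

What charge does the methyl carbon carry while it is held between its two partners? The calculation gives -0.41 e on C4 at the transition state, beside 0.14 e on C8.

Only now comes the question of height. A word on conventions: energies are given in electronic energy at B3LYP-D3/TZVP in the gas phase, unless something else is named, and a barrier is counted from the reactant as the data set optimised it on its own. The energies are the RGD1 data set's own, at B3LYP-D3/TZVP; the set assigned the saddle point to this reaction with a trained classifier and reports no path followed from it at a DFT level; bond orders and charges are ours, at B3LYP-D3(BJ)/def2-SVP on the data set's geometries. For the forward direction the calculation gives a barrier of 62.1 kcal/mol in electronic energy at B3LYP-D3/TZVP in the gas phase (above the reactant as the data set optimised it on its own). How do the two sides compare? The calculation gives a reaction energy of 4.6 kcal/mol in electronic energy at B3LYP-D3/TZVP in the gas phase (between the molecules of the two sides, each as the data set optimised it on its own). For the way back, with the methyl group returned to C8, it gives a reverse barrier of 57.5 kcal/mol in electronic energy at B3LYP-D3/TZVP in the gas phase (above the product as the data set optimised it on its own).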